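Start with what is drawn. The reactant `C[C:7](=[N+:8]=[N-:2])[C:3](C)=[CH2:5]` is a chain of five reacting atoms. C7 carries a methyl group and the diazo unit, with N8 bonded to C7 and N2 at the free end. C7 is also joined to C3, which carries a second methyl group and a double bond to the methylene carbon C5. N8 is drawn with a positive formal charge and N2 with a negative one. The product `C[C:7]1=[C:3](C)[CH2:5][N:2]=[N:8]1` is a ring of five atoms in which the formal charges are gone.

To get from one drawing to the other, C5-N2 forms, and this is the only new bond of the step. The other changes are shifts of bond order along the chain. C5-C3 drops to a single bond, C7-C3 rises to a double bond, and C7-N8 drops to a single bond. The two methyl groups stay on C7 and C3 and end up on the two ends of the ring's carbon-carbon double bond. At the saddle point the reacting atoms form a ring of five atoms.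

What does it cost to bring the two chain ends, C5 and N2, into bonding contact? How far does that cost depend on the level named beside it? What does the closed ring give back?

A word on conventions: energies are given in electronic energy at B3LYP-D3(BJ)/def2-SVP in the gas phase, unless something else is named, and a barrier is counted from the minimum at the reactant end of the path. The saddle point and both minima were optimised at B3LYP-D3(BJ)/def2-SVP, and the other two levels are single points on those structures. For the climb, with the saddle point and the minima on both sides kept as optimised at B3LYP-D3(BJ)/def2-SVP, the barrier in electronic energy above the minimum at the reactant end of the path in the gas phase comes to 23.5 kcal/mol at B3LYP-D3(BJ)/def2-SVP, 27.3 kcal/mol at M06-2X/def2-TZVP and 24.0 kcal/mol at ωB97M-V/def2-TZVP.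

Now the levels one by one against the geometry's own. For the second of the three, in electronic energy in the gas phase, the change from B3LYP-D3(BJ)/def2-SVP to M06-2X/def2-TZVP//B3LYP-D3(BJ)/def2-SVP raises the barrier, counted from the minimum at the reactant end of the path, by 3.8 kcal/mol. For the third, in electronic energy in the gas phase, the change from B3LYP-D3(BJ)/def2-SVP to ωB97M-V/def2-TZVP//B3LYP-D3(BJ)/def2-SVP moves the barrier, counted from the minimum at the reactant end of the path, by 0.5 kcal/mol, which counts as about the same.

The energy of ring closure is the remaining question. The calculation finds a -11.6 kcal/mol reaction energy in electronic energy between the minima at the two ends of the path at B3LYP-D3(BJ)/def2-SVP in the gas phase. The single points on the same structures yield a -14.7 kcal/mol reaction energy in electronic energy between the minima at the two ends of the path at M06-2X/def2-TZVP//B3LYP-D3(BJ)/def2-SVP in the gas phase. The third level returns a -18.3 kcal/mol reaction energy in electronic energy between the minima at the two ends of the path at ωB97M-V/def2-TZVP//B3LYP-D3(BJ)/def2-SVP in the gas phase.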